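Let us start with what the board shows. Here is one member as drawn: `N#Cc1ccc(/[CH:6]=[CH:2]\[CH2:5][O:9][C:8]#[N:7])cc1>>N#Cc1ccc([C@@H:6]([N:7]=[C:8]=[O:9])[CH:2]=[CH2:5])cc1`. The chain runs N7, C8, O9, C5, C2, C6, and C6 carries the 4-cyanophenyl group. The other member is `CC(C)O/[CH:6]=[CH:2]\[CH2:5][O:9][C:8]#[N:7]`, with the same chain and an isopropoxy group on that very carbon. The one change sits directly on an atom that gains a bond. N7-C6 forms at C6, and O9-C5 breaks two atoms away along the chain. In the same step C2-C6 drops to a single bond, N7-C8 drops from a triple to a double bond, C5-C2 and C8-O9 each rise to a double bond, and the reacting atoms form a ring of six atoms at the transition state.

What should the group on C6 do? The forecaster reasoned that the three-carbon fragment would take on allyl-cation character at the transition state. It expected positive charge to develop at C6. The forecaster thought that the oxygen lone pair of the isopropoxy group would spread that charge and ease the transition state. It reasoned that the 4-cyanophenyl ring would offer some delocalization, but that its cyano group would pull against it. The forecaster judged that the conjugation lost from each reactant would be of comparable size and would partly cancel. The forecaster expected the isopropoxy member to have the lower barrier, and it guessed a definite size for the gap.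

Unless something else is named, barriers are counted from the reactant at its lowest located minimum and given in electronic energy, in the gas phase, at ωB97M-V/def2-TZVP//B3LYP-D3(BJ)/def2-SVP. The blind forecast that the isopropoxy member would have the lower barrier holds: the barrier in electronic energy above the reactant at its lowest located minimum at ωB97M-V/def2-TZVP//B3LYP-D3(BJ)/def2-SVP in the gas phase for the isopropoxy member, 13.1 kcal/mol, is lower than that for the 4-cyanophenyl member, 19.8 kcal/mol. In the calculation, the barrier in electronic energy above the reactant at its lowest located minimum at ωB97M-V/def2-TZVP//B3LYP-D3(BJ)/def2-SVP in the gas phase of the 4-cyanophenyl member lies 6.7 kcal/mol above that of the isopropoxy member. Now the size of that difference: the blind forecast of 4.0 kcal/mol for the gap by which the isopropoxy member would lie below the other, both barriers taken in electronic energy above the reactant at its lowest located minimum at ωB97M-V/def2-TZVP//B3LYP-D3(BJ)/def2-SVP in the gas phase, came out 2.7 kcal/mol too small. The same two structures also come with a second pair of barriers: the barrier in electronic energy above the reactant at its lowest located minimum at B3LYP-D3(BJ)/def2-SVP in the gas phase for the 4-cyanophenyl member, 15.0 kcal/mol, is higher than that for the isopropoxy member, 9.3 kcal/mol.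

Now we look at each saddle point, one bond at a time. The changed group stands on C6, and the bond to ask about is the new one there, N7-C6. N7-C6 at the transition state of the 4-cyanophenyl member, 2.52 Å, is shorter than that bond at the transition state of the isopropoxy member, 2.71 Å. We also want to know how far that bond has come. Bond orders are Wiberg bond orders in the IAO basis, at B3LYP-D3(BJ)/def2-SVP. The share of its change in bond order that N7-C6 has made at the transition state of the 4-cyanophenyl member, 15%, is larger than that at the transition state of the isopropoxy member, 9%. Then we cross the ring to O9-C5, the bond that breaks. The two members are about the same in the O9-C5 distance and the share of its change in bond order that O9-C5 has made, all at the transition state. Within each member we can compare the two bonds. O9-C5 is further along than N7-C6 at the transition state of the isopropoxy member, and at the transition state of the 4-cyanophenyl member, O9-C5 is further along than N7-C6. Placing each saddle point on its path, the transition state is early in both members. Where does each path end? The reaction energy in electronic energy between the reactant and the product, each at its lowest located minimum at ωB97M-V/def2-TZVP//B3LYP-D3(BJ)/def2-SVP in the gas phase for the 4-cyanophenyl member, -25.4 kcal/mol, is lower than that for the isopropoxy member, -23.0 kcal/mol.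

Does the N7-C6 distance go along with the barrier here?

In this pair the lower barrier in electronic energy above the reactant at its lowest located minimum at ωB97M-V/def2-TZVP//B3LYP-D3(BJ)/def2-SVP in the gas phase goes with the longer N7-C6 distance at the transition state.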